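Let us put the step on the board: `COC(=O)O[CH:6]=[CH2:8].Fc1cc(F)cc([C:2](=[O:9])[O:3][OH:10])c1>>COC(=O)O[C@H:6]1[CH2:8][O:10]1.Fc1cc(F)cc([C:2]([OH:9])=[O:3])c1`. Three bonds have to form, C8-O10, C6-O10 and H10-O9, and two have to break, O10-H10 and O10-O3. The drawing tells us a little more. C8-C6 drops to a single bond, O3-C2 rises to a double bond, and C2-O9 drops to a single bond. O10 ends up joined to both C6 and C8, and H10 ends up on O9.

As drawn, from left to right, this step is an epoxidation of an alkene by a peracid (the Prilezhaev reaction).

We take the saddle point of this step and the minima on both sides as optimised at B3LYP-D3(BJ)/def2-SVP in the gas phase. Every other level on our board is a single point on those geometries. How high is the barrier at the geometry's own level? How far does that number differ from level to level, and what does each level make of the reaction energy?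

Read every energy as electronic energy at B3LYP-D3(BJ)/def2-SVP in the gas phase unless the sentence names something else, and every barrier as measured from the separated molecules.

For the saddle point itself, the calculation gives a barrier of 12.4 kcal/mol at B3LYP-D3(BJ)/def2-SVP in the gas phase, in electronic energy, above the separated molecules. For the step as a whole we write down a -49.5 kcal/mol reaction energy at B3LYP-D3(BJ)/def2-SVP in the gas phase, in electronic energy, between the separate, relaxed molecules of the two sides.

Now we hold the geometries fixed and go through the single points in turn. The first single point on the saddle point returns a barrier of 14.1 kcal/mol at B3LYP/6-31G(d)//B3LYP-D3(BJ)/def2-SVP in the gas phase, in electronic energy, above the separated molecules. Across the whole step we find a -48.2 kcal/mol reaction energy at B3LYP/6-31G(d)//B3LYP-D3(BJ)/def2-SVP in the gas phase, in electronic energy, between the separate, relaxed molecules of the two sides. Let us write the shift beside it: with B3LYP-D3(BJ)/def2-SVP as the reference, B3LYP/6-31G(d)//B3LYP-D3(BJ)/def2-SVP gives a barrier, counted from the separated molecules, that is 1.7 kcal/mol higher, in electronic energy in the gas phase.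

The next name on the board keeps that basis set. Here the calculation has a barrier of 10.7 kcal/mol at B3LYP-D3(BJ)/6-31G(d)//B3LYP-D3(BJ)/def2-SVP in the gas phase, in electronic energy, above the separated molecules. The step as a whole comes to a -47.9 kcal/mol reaction energy at B3LYP-D3(BJ)/6-31G(d)//B3LYP-D3(BJ)/def2-SVP in the gas phase, in electronic energy, between the separate, relaxed molecules of the two sides. Again we note the shift: with B3LYP-D3(BJ)/def2-SVP as the reference, B3LYP-D3(BJ)/6-31G(d)//B3LYP-D3(BJ)/def2-SVP gives a barrier, counted from the separated molecules, that is 1.7 kcal/mol lower, in electronic energy in the gas phase.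

Then we change functional and return to the basis set of the geometries. We now read a barrier of 15.8 kcal/mol at PBE0-D3(BJ)/def2-SVP//B3LYP-D3(BJ)/def2-SVP in the gas phase, in electronic energy, above the separated molecules. For the whole step we have a -55.0 kcal/mol reaction energy at PBE0-D3(BJ)/def2-SVP//B3LYP-D3(BJ)/def2-SVP in the gas phase, in electronic energy, between the separate, relaxed molecules of the two sides. The shift goes on the board too: with B3LYP-D3(BJ)/def2-SVP as the reference, PBE0-D3(BJ)/def2-SVP//B3LYP-D3(BJ)/def2-SVP gives a barrier, counted from the separated molecules, that is 3.4 kcal/mol higher, in electronic energy in the gas phase.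

One name is left, with a functional and a basis set of its own. The saddle point now carries a barrier of 19.9 kcal/mol at ωB97X-D/6-311+G(d,p)//B3LYP-D3(BJ)/def2-SVP in the gas phase, in electronic energy, above the separated molecules. The whole step comes out with a -54.2 kcal/mol reaction energy at ωB97X-D/6-311+G(d,p)//B3LYP-D3(BJ)/def2-SVP in the gas phase, in electronic energy, between the separate, relaxed molecules of the two sides. One entry remains for us to write: with B3LYP-D3(BJ)/def2-SVP as the reference, ωB97X-D/6-311+G(d,p)//B3LYP-D3(BJ)/def2-SVP gives a barrier, counted from the separated molecules, that is 7.5 kcal/mol higher, in electronic energy in the gas phase.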